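`C[C:3](/[CH:7]=[N:6]/c1ccncc1)=[N+:8]=[N-:9]`

Notes to self on the drawing: C3 carries a methyl group, C7 next to it carries one hydrogen, and N6 carries a pyridine ring, joined through the ring carbon opposite the pyridine nitrogen. The step as drawn: `C[C:3](/[CH:7]=[N:6]/c1ccncc1)=[N+:8]=[N-:9]>>C[c:3]1[cH:7][n:6](-c2ccncc2)[n:9][n:8]1`

The step drawn here, read from left to right, is a ring closure of an alpha-diazoimine to a 1,2,3-triazole.

The starting molecule is open-chain. C3 is the diazo carbon, double-bonded to N8, and N8 is double-bonded to the terminal N9. N8 has the formal plus charge and N9 the formal minus charge. C3 is also singly bonded to the imine carbon C7, and C7 is double-bonded to the imine nitrogen N6. The two atoms that have to meet are N6 and the terminal N9. N6-N9 forms, and it is the one new bond of the step. The drawn product has a five-membered ring closed by that bond, with three ring nitrogens and two ring carbons, and it has no formal charges. In that drawing, C7-C3 rises to a double bond, and N6-C7 and C3-N8 each drop to a single bond. N6 now bears C7, N9 and the pyridine ring.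

One level throughout, B3LYP-D3(BJ)/def2-SVP, gas phase, geometries and harmonic frequencies included; in this class one molecule passes through the saddle point; each barrier is taken from the minimum at the reactant end of the path. The zero-point energy is the vibrational energy left at absolute zero; the saddle point's share less the starting point's is added to the electronic barrier. With zero-point energy the barrier of this step reads 6.6 kcal/mol, in electronic energy 6.9 kcal/mol: they differ by the correction, -0.3 kcal/mol. 38 of this class's steps give a median correction of -0.2 kcal/mol; their middle four fifths span -0.3 kcal/mol to -0.1 kcal/mol; the step told here lies at the lower end of that range. A margin of 0.1 kcal/mol around the electronic barrier less 0.2 kcal/mol took in at least four in five of these steps: keep it for a further step. On this step the rule predicts 6.7 kcal/mol, the calculation finds 6.6 kcal/mol, 0.1 kcal/mol away, inside the margin.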